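`COC(=O)[C:3](C#N)=[N+:5]=[N-:7].COC(=O)[CH:4]=[CH2:8]`

Take the ring of five reacting atoms at the saddle point of this reaction, C3, N5, N7, C4 and C8: `COC(=O)[C:3](C#N)=[N+:5]=[N-:7].COC(=O)[CH:4]=[CH2:8]>>COC(=O)[C@@:3]1(C#N)[N:5]=[N:7][C@H:4](C(=O)OC)[CH2:8]1`. As drawn, from left to right, this step is a 1,3-dipolar cycloaddition of a diazo compound to an alkene.

What do you have on the left of the arrow? One molecule is the diazo compound. Its carbon, C3, bears a methyl ester group and a cyano group, and no hydrogen. From C3 a chain of two nitrogen atoms runs on: N5 in the middle, drawn with a formal plus charge, and N7 at the end, drawn with a formal minus charge. The other molecule is the alkene. Its double bond joins C4 and C8. C4 bears a methyl ester group of its own and one hydrogen, and C8 is a methylene end with two hydrogens.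

Which atoms meet? Read the labels across the arrow. C3, the carbon end of the diazo compound, meets C8, the methylene end of the alkene, and C3-C8 forms. N7, the nitrogen end, meets C4, the alkene carbon with the ester group, and N7-C4 forms. You count two bonds that form, and each alkene carbon receives one of them.

And the bonds already there? C3-N5 drops to a single bond. C8-C4 drops to a single bond. N5-N7 is drawn double on both sides of the arrow.

What is new in the product? You see a ring, closed through C3-C8 and N7-C4, with no formal charges drawn on it. C3 now bears the ester group, the cyano group, N5 and C8. C4 bears its ester group, its hydrogen, N7 and C8, and both carbons are drawn as stereocentres.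

B3LYP-D3(BJ)/def2-SVP for energies, geometries and harmonic frequencies alike, ideal gases at 298.15 K and 1 atm each; in this class two molecules meet at the saddle point, and barriers count from the separated molecules. Added here are the changes in zero-point energy and thermal enthalpy and the entropy term, which is minus the temperature times the change in entropy. A correction of +13.5 kcal/mol leads from 13.7 kcal/mol in electronic energy to 27.2 kcal/mol in free energy. By itself the entropy term is +13.0 kcal/mol: two molecules that moved freely are one unit at the saddle point, and that motion is now vibration. Over 641 counted reactions of the class: a median of +14.4 kcal/mol, +13.4 kcal/mol to +15.5 kcal/mol for four in five; here it lies inside that range. Among these reactions a correction of +14.4 kcal/mol brought the electronic barrier to the one in free energy, within a margin of 1.1 kcal/mol, in at least four cases in five. 13.7 kcal/mol plus 14.4 kcal/mol makes 28.1 kcal/mol; computed: 27.2 kcal/mol; the gap, 0.9 kcal/mol, lies inside the margin.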